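I start with what the forecaster could see. It had the two drawn structures, the list of bonds that change, the method and the medium. It had no energy, no distance, no bond order. So I read the structures the same way.

The reactant is `[H]/N=[C:6](/[N:2]=[C:5]=N)[O:8]C`. The product is `[H]/N=[C:5](\[N:2]=[C:6]=N)[O:8]C`. The methoxy oxygen O8 sits on C6 in the reactant. N2 joins C6 to C5, and C5 is the cumulated carbon with a double bond drawn on each side. In the product the roles are swapped. O8 sits on C5, and C6 is now the cumulated carbon. So two bonds are at stake. O8-C5 forms. C6-O8 breaks. The methoxy group moves from one carbon to the other across N2. The reacting atoms are O8, C5, N2 and C6. That is a ring of four atoms at the transition state.

Now the forecast. The forecaster reasoned that N2 has an in-plane lone pair and C5 an in-plane pi system, so that the oxygen could slide across without an orbital-symmetry conflict. It reasoned that this should keep the barrier away from the prohibitive. The forecaster thought that two partial carbon-oxygen bonds in a small ring would still cost energy, and that the delocalization of the framework would be disturbed at the saddle point. The forecaster judged that C5 would be a good place for the oxygen to attach, so it expected a barrier at the bottom of the range for four-center shifts.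

On the position, the forecaster argued that reactant and product should have almost the same energy, since it held that they share one connectivity with C5 and C6 exchanged. From that it expected a transition state lying midway. The oxygen should then be roughly equidistant from both carbons. The forecaster assumed that both partial bonds would be stretched well beyond a normal single bond. It guessed that the breaking bond would be marginally the longer one, since it thought that the forming bond goes to the more electrophilic carbon.

Now the calculation. I take the geometry before any energy. How long are the two carbon-oxygen bonds where they are whole? The calculation gives a C6-O8 distance of 1.37 Å at the reactant end of the path, and for the new bond an O8-C5 distance of 1.35 Å at the product end of the path. At the saddle point it gives lengths of 1.70 Å for O8-C5 and 1.61 Å for C6-O8 at the transition state. So the guess that the breaking bond would be the longer one does not hold. I commit to that geometry and ask what moves there. The saddle point has a single imaginary frequency of 454i cm-1. Within that mode, O8-C5 makes up 60% of the stretching of the two forming and breaking bonds in the imaginary mode.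

Next I want bond orders. One convention is needed: charges are IAO charges and bond orders are Wiberg bond orders in the IAO basis, at B3LYP-D3(BJ)/def2-SVP. The calculation then gives an O8-C5 bond order of 0.52 at the transition state and a C6-O8 bond order of 0.63. The two bonds to N2 come out as an N2-C5 bond order of 1.36 and a C6-N2 bond order of 1.27. How far along is the exchange? By the calculation, on average the two forming and breaking bonds stand at 44% of their change in bond order. As for the course of the path, along the path the bonds change in one stage.

Now the energy. The convention comes in here: what follows is electronic energy at ωB97M-V/def2-TZVP on geometries from B3LYP-D3(BJ)/def2-SVP in the gas phase wherever nothing else is named, with each barrier counted from the minimum at the reactant end of the path. How high is the climb? The calculation gives a barrier of 36.9 kcal/mol in electronic energy above the minimum at the reactant end of the path at ωB97M-V/def2-TZVP//B3LYP-D3(BJ)/def2-SVP in the gas phase. I check the other methods on the same geometry. By the calculation, the same saddle point gives a barrier in electronic energy above the minimum at the reactant end of the path in the gas phase of 38.5 kcal/mol at B3LYP-D3(BJ)/def2-SVP, 39.6 kcal/mol at M06-2X/def2-TZVP and 36.9 kcal/mol at ωB97M-V/def2-TZVP. The two ends of the path are separated by a reaction energy of -4.9 kcal/mol in electronic energy between the minima at the two ends of the path at ωB97M-V/def2-TZVP//B3LYP-D3(BJ)/def2-SVP in the gas phase. At this level those two minima lie further apart in energy than the forecaster expected, with the product the lower.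

Now I go through the guesses one at a time. On where the saddle point lies: the blind forecast that the transition state would be central holds: this is a central transition state. On the new bond: the blind forecast of 1.86 Å for O8-C5 at the transition state came out 0.16 Å too long. On the old bond: the forecast of 1.89 Å for C6-O8 came out 0.28 Å too long. On the height: the blind forecast of 28.0 kcal/mol for the barrier in electronic energy above the minimum at the reactant end of the path at ωB97M-V/def2-TZVP//B3LYP-D3(BJ)/def2-SVP in the gas phase came out 8.9 kcal/mol too low.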